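How does a nitroso nitrogen exchange one carbon partner for another within a single molecule? The reactant `N[CH:4]([N:1]=O)[CH2:3][CH3:2]` carries an amino group and a nitroso group on C4, and C4 is bonded to the methylene carbon C3, which in turn bears the methyl carbon C2. The products are `N[CH:4]=[CH2:3]` and `O=[N:1][CH3:2]`. Setting the drawn structures side by side gives the bookkeeping. C2-N1 forms. C3-C2 breaks and C4-N1 breaks. C4-C3 rises to a double bond. The four reacting atoms N1, C4, C3 and C2 close a ring of four atoms at the saddle point, so the methyl group is handed from C3 to N1 across the C4-C3 unit. The amino group stays on C4 and the oxygen stays on N1; neither bond appears among those that change. What remains open from the drawings: how stretched are the two breaking bonds at the saddle point, how close has the methyl carbon come to nitrogen, and which of the two breaking bonds has changed further?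

For the geometry, the calculation gives lengths of 2.07 Å for C2-N1 and 2.27 Å for C3-C2 and 1.78 Å for C4-N1 at the transition state. Distances alone do not compare bonds of different kinds, and a common measure is needed: the charges are IAO charges and the bond orders are of Wiberg's kind, in the IAO basis, at B3LYP-D3(BJ)/def2-SVP on the data set's geometries. On how far each breaking bond has come: C3-C2 has made 63% of its change in bond order at the transition state, and C4-N1 has made 43% of its change in bond order. For these two bonds, at the transition state, C3-C2 is further along than C4-N1. The new bond to nitrogen is described in the same terms: C2-N1 has made 45% of its change in bond order at the transition state. The bond that becomes the double bond of the enamine shows a C4-C3 bond order of 1.23. Where does the saddle point stand between the two sides? In the calculation on average the three forming and breaking bonds stand at 51% of their change in bond order, and the transition state is central.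

What does the methyl carbon carry while it is held between C3 and N1? The calculation puts -0.41 e on C2 at the transition state and 0.11 e on N1.

The question of cost comes next, and the convention for the energies is this: the level is B3LYP-D3/TZVP in the gas phase and the energies are given in electronic energy, unless something else is named; a barrier is counted from the reactant as the data set optimised it on its own. The energies are the RGD1 data set's own, at B3LYP-D3/TZVP; the set assigned the saddle point to this reaction with a trained classifier and reports no path followed from it at a DFT level; bond orders and charges are ours, at B3LYP-D3(BJ)/def2-SVP on the data set's geometries. How high is the climb to the four-membered arrangement? The calculation gives a barrier of 69.1 kcal/mol in electronic energy at B3LYP-D3/TZVP in the gas phase (above the reactant as the data set optimised it on its own). How do the two sides compare? The calculation yields a reaction energy of 22.9 kcal/mol in electronic energy at B3LYP-D3/TZVP in the gas phase (between the molecules of the two sides, each as the data set optimised it on its own). For the back reaction, in which the two products combine, the calculation gives a reverse barrier of 46.2 kcal/mol in electronic energy at B3LYP-D3/TZVP in the gas phase (above the separate products, each as the data set optimised it on its own).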